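`C=[C-:2]/[NH+:5]=[CH:6]/O.C[CH3:9]`

The bonds to make and break, and the one that changes order, are C9-C2, C6-H9, C9-H9 and C6-N5 in `C=[C-:2]/[NH+:5]=[CH:6]/O.C[CH3:9]>>C=[C:2]([NH:5][CH2:6]O)[CH2:9]C`. What changes in this step is this: a carbon-carbon bond forms, a carbon-hydrogen bond forms, a carbon-hydrogen bond breaks and a carbon-nitrogen double bond becomes a single bond; the class of this step holds steps that start from two molecules, taken from a public data set and computed anew, that share one pattern of such changes with it. Membership goes by the changing bonds and by which of them share an atom, not by what else the molecules bear; the largest member has 10 non-hydrogen atoms. One molecule is a short open chain, `C=[C-:2]/[NH+:5]=[CH:6]/O`, neutral overall with two formal charges. Its C2 carries the formal minus charge, is doubly bonded to a terminal methylene carbon and singly bonded to N5. N5 carries the formal plus charge and one hydrogen, and is doubly bonded to C6. C6 bears one hydrogen and a hydroxyl group. C2 and C6 are therefore both attached to N5. The other molecule is ethane, `C[CH3:9]`: C9 is one of its two carbons and bears a methyl group, two other hydrogens and H9. C9-H9 breaks. C9-C2 forms at the carbon with the formal minus charge, and C6-H9 forms at the carbon with the hydroxyl group. C6-N5 drops to a single bond. In the product, `C=[C:2]([NH:5][CH2:6]O)[CH2:9]C`, the formal charges are gone: C2 bears an ethyl group through C9, N5 is a neutral nitrogen with one hydrogen, and C6 bears two hydrogens, one of them the former H9.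

Electronic energies in the gas phase, barriers from the separated molecules; both levels on geometries from B3LYP-D3(BJ)/def2-SVP. This step's barrier is 34.3 kcal/mol at B3LYP/def2-SVP and 29.4 kcal/mol at B3LYP-D3(BJ)/def2-SVP: it moves by -4.9 kcal/mol. Among the 78 steps of its class computed alike the median move is -5.6 kcal/mol; between -7.5 kcal/mol and -4.2 kcal/mol lie eight of ten: this step lies inside that span. The barrier at B3LYP-D3(BJ)/def2-SVP of a next step computed alike is estimated by its barrier at B3LYP/def2-SVP with the class's median added, give or take 1.9 kcal/mol: eight of ten or more of the counted steps lay inside. Taken as it is, this step's barrier at B3LYP/def2-SVP misses the one at B3LYP-D3(BJ)/def2-SVP by 4.9 kcal/mol; with the median added it reads 28.7 kcal/mol and misses by 0.7 kcal/mol: within the allowance. This step belongs to the 78 steps counted.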